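In `COc1ccc([C:2](=[O:4])[SiH3:5])cc1` the carbon C2 bears three groups: the doubly bonded oxygen O4, the silyl group through Si5, and an aryl ring. Its partner `[O:4]=[C:2]([SiH3:5])c1cccc([N+](=O)[O-])c1` is drawn the same way at these atoms. The one change lies on the ring, which is a 4-methoxyphenyl group in the first member and a 3-nitrophenyl group in the second. The ring is bonded directly to C2, a reacting atom. Neither varied group touches a reacting atom: each stands on the ring, para to C2 for the methoxy group and meta to C2 for the nitro group. The step is drawn as `COc1ccc([C:2](=[O:4])[SiH3:5])cc1>>COc1ccc([C:2][O:4][SiH3:5])cc1`, and the 3-nitrophenyl member is drawn alike. Si5-O4 forms, Si5-C2 breaks, and C2-O4 drops to a single bond.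

From the structures the forecaster reasoned that C2 would take on carbene character with an empty orbital in conjugation with the ring. It reasoned that a para methoxy group would push density toward that centre and stabilise the transition state. The forecaster expected a meta nitro group to pull density away and leave the centre more starved. It thought the methoxy group would also stabilise the starting carbonyl, but it judged that the growing deficiency at C2 should matter more. The forecaster concluded that the 4-methoxyphenyl member should have the lower barrier, and it guessed at the size of the gap between the two.

In what follows, barriers are counted from the reactant at its lowest located minimum; unless something else is named they are given in electronic energy, in the gas phase, at ωB97M-V/def2-TZVP//B3LYP-D3(BJ)/def2-SVP. The blind forecast that the 4-methoxyphenyl member would have the lower barrier holds: the barrier in electronic energy above the reactant at its lowest located minimum at ωB97M-V/def2-TZVP//B3LYP-D3(BJ)/def2-SVP in the gas phase for the 3-nitrophenyl member, 29.4 kcal/mol, is higher than that for the 4-methoxyphenyl member, 27.2 kcal/mol. On the size of the gap, the blind forecast of 2.5 kcal/mol for the gap by which the 4-methoxyphenyl member would lie below the other, both barriers taken in electronic energy above the reactant at its lowest located minimum at ωB97M-V/def2-TZVP//B3LYP-D3(BJ)/def2-SVP in the gas phase, came out 0.3 kcal/mol too large, which counts as a hit. The barrier in electronic energy above the reactant at its lowest located minimum at ωB97M-V/def2-TZVP//B3LYP-D3(BJ)/def2-SVP in the gas phase of the 4-methoxyphenyl member lies 2.2 kcal/mol below that of the 3-nitrophenyl member.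

The ring stands on C2. The inquiry opens with Si5-C2 and then passes to Si5-O4. The optimised saddle point of the first member has lengths of 1.80 Å for Si5-O4 and 2.06 Å for Si5-C2 at the transition state of the 4-methoxyphenyl member, and that of the second has lengths of 1.84 Å for Si5-O4 and 2.05 Å for Si5-C2 at the transition state of the 3-nitrophenyl member. The bond orders are of Wiberg's kind, in the IAO basis, at B3LYP-D3(BJ)/def2-SVP. Set side by side, the two members are about the same in the Si5-C2 distance, the mean share of their change in bond order that the two forming and breaking bonds have made and the synchronicity, all at the transition state. The remaining bond gets its own comparison: Si5-O4 at the transition state of the 3-nitrophenyl member, 1.84 Å, is longer than that bond at the transition state of the 4-methoxyphenyl member, 1.80 Å. As for the position along the path, the transition state is central in both members.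

Turning to where the step ends, the reaction energy in electronic energy between the separate, relaxed molecules of the two sides at ωB97M-V/def2-TZVP//B3LYP-D3(BJ)/def2-SVP in the gas phase for the 3-nitrophenyl member, 26.4 kcal/mol, and that for the 4-methoxyphenyl member, 25.5 kcal/mol, are about the same. Beside all this stands a second pair of barriers: the barrier in electronic energy above the reactant at its lowest located minimum at B3LYP-D3(BJ)/def2-SVP in the gas phase for the 3-nitrophenyl member, 36.3 kcal/mol, is higher than that for the 4-methoxyphenyl member, 33.9 kcal/mol.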